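`CC[CH:4]=[N+:9]=[N-:1].FC(F)(F)[C:5]#[CH:7]`

An ethyl group and a hydrogen sit on C4, the carbon end of the diazo unit, and a trifluoromethyl group sits on C5, the alkyne carbon whose partner C7 carries a hydrogen: `CC[CH:4]=[N+:9]=[N-:1].FC(F)(F)[C:5]#[CH:7]>>CC[C@H:4]1[N:9]=[N:1][C:5](C(F)(F)F)=[CH:7]1`. As drawn, from left to right, this step is a 1,3-dipolar cycloaddition of a diazo compound to an alkyne.

Which molecules stand on the two sides? On the left there are two: the diazo compound `CC[CH:4]=[N+:9]=[N-:1]`, with its chain of C4, N9 and N1, a positive formal charge on N9 and a negative one on N1, and the alkyne `[CH:7]#[C:5]C(F)(F)F`, with its triple bond between C5 and C7. On the right there is one: `CC[C@@H]1C=C(C(F)(F)F)N=N1`. Its ring has five members, three carbons and two nitrogens.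

Which bonds are new? C4-C7 forms, joining the diazo carbon to the alkyne carbon that carries the hydrogen. N1-C5 forms, joining the end nitrogen to the alkyne carbon that carries the trifluoromethyl group.

Which bonds are gone? As drawn, no bond between the reacting atoms is lost outright. C4-N9 drops to a single bond. C7-C5 drops to a double bond.

What is different at the reacting atoms on the product side? C4 is a stereocentre, drawn as one enantiomer. The formal charges on N9 and N1 are gone.

For both reaction energies the reactant side's energy is taken off the product side's: a difference between the separate, relaxed molecules of the two sides; energies, geometries and harmonic frequencies alike come from B3LYP-D3(BJ)/def2-SVP, gas phase; throughout this class two molecules become one. The electronic reaction energy of this step, -61.0 kcal/mol, becomes -56.2 kcal/mol with zero-point energy: the correction amounts to +4.8 kcal/mol. Every vibration keeps some energy even at absolute zero, its zero-point energy; two molecules end as one, so free motion has turned into further vibrations, and the product side holds more zero-point energy. Taking every class together, over 22,029 computed steps in which two molecules become one, none larger than 28 non-hydrogen atoms, the middle one of the corrections is +4.5 kcal/mol; four in five stay between +3.4 kcal/mol and +5.6 kcal/mol; for a step whose class is not counted, that gives: electronic reaction energy plus 4.5 kcal/mol, margin 1.1 kcal/mol. That margin comes from the classes counted, most of them cycloadditions, and holds less often outside them. The 479 steps counted for this class have their median correction at +4.5 kcal/mol, and four in five of the corrections lie between +3.7 kcal/mol and +5.4 kcal/mol; this step lies inside that range. The reaction energy with zero-point energy of a further step of this class is estimated by its electronic reaction energy plus 4.5 kcal/mol, the margin being 0.9 kcal/mol, as far as that range reaches from the median; what the margin covers is the correction's spread, not the error of a reaction energy. On this step, by the count of molecules alone, -61.0 kcal/mol plus 4.5 kcal/mol gives -56.5 kcal/mol, 0.3 kcal/mol from the computed -56.2 kcal/mol: inside the count's margin of 1.1 kcal/mol. The class's rule on this step: -61.0 kcal/mol plus 4.5 kcal/mol gives -56.5 kcal/mol, 0.3 kcal/mol from the computed -56.2 kcal/mol, inside the class's margin of 0.9 kcal/mol; the two estimates are equally close.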